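Start at the reactant end, with every bond still as drawn: `N#CC[N:3]=[N+:9]=[N-:7].CN(C)/[CH:8]=[CH:6]/C#N>>CN(C)[C@H:8]1[N:7]=[N:9][N:3](CC#N)[C@@H:6]1C#N`.

One molecule is the azide, a chain of three nitrogens. N3 at one end carries the cyanomethyl group, N9 in the middle bears the formal plus charge, and N7 at the other end bears the formal minus charge. The other molecule is an alkene with C6 and C8 joined by the double bond. C8 carries the dimethylamino group and one hydrogen, and C6 carries a cyano group and one hydrogen.

The step drawn here, read from left to right, is a 1,3-dipolar cycloaddition of an azide to an alkene.

Reading across to the right side, two bonds form: N3-C6 and N7-C8. C6-C8 drops to a single bond. N3-N9 drops to a single bond. The right side holds a five-membered ring, with the cyanomethyl group on a ring nitrogen and the cyano and dimethylamino groups on the two ring carbons. Going round that ring: N3, N9, N7, C8, C6, back to N3. The formal charges of the azide are gone on the right. The two cyano groups, the dimethylamino group and the methylene are drawn alike on both sides.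

Conventions for everything below: here the level is B3LYP-D3(BJ)/def2-SVP in the gas phase, energies are told in electronic energy and a barrier is measured from the complex of the two partners, save where something else is named. Also, by bond order is meant the Wiberg bond order in the IAO basis, by charge the IAO charge. Along the path the bonds change in one stage.

Now the climb, watching two pairs of atoms, N3 with C6 and N7 with C8: 27% of the way along the stretch of the path in which the bonds change, the electronic energy at B3LYP-D3(BJ)/def2-SVP in the gas phase lies 27.7 kcal/mol above the complex of the two partners; N3-C6 measures 2.21 Å (bond order 0.19), N7-C8 measures 2.31 Å (0.19).

Where does the transition state lie? The transition state is reached at 47% of the stretch of the path in which the bonds change.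

What do N3-C6 and N7-C8 look like at that point? 47% of the way along the stretch of the path in which the bonds change, the electronic energy at B3LYP-D3(BJ)/def2-SVP in the gas phase lies 31.5 kcal/mol above the complex of the two partners; N3-C6 measures 2.01 Å (bond order 0.42), N7-C8 measures 2.12 Å (0.38).

How high is that saddle point? The climb comes out as a 31.5 kcal/mol barrier in electronic energy above the complex of the two partners at B3LYP-D3(BJ)/def2-SVP in the gas phase. Beside it stands a 33.4 kcal/mol barrier in electronic energy above the complex of the two partners at ωB97M-V/def2-TZVP//B3LYP-D3(BJ)/def2-SVP in the gas phase.

Is the transition state early or late? Early or late is judged here by the bond orders: on average the two forming bonds have come 42% of their way at the transition state (early under 40%, late over 60%), which makes it central; the place on the way, in per cent of the stretch, is a second measure.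

Then the same two pairs once more, N3 with C6 and N7 with C8: 77% of the way along the stretch of the path in which the bonds change, the electronic energy at B3LYP-D3(BJ)/def2-SVP in the gas phase lies 19.1 kcal/mol above the complex of the two partners; N3-C6 measures 1.68 Å (bond order 0.80), N7-C8 measures 1.84 Å (0.68).

The point at 77% of that stretch is not the path's end: its energy stands 23.3 kcal/mol above the minimum at the product end of the path. The calculation gives a -4.2 kcal/mol reaction energy in electronic energy between the minima at the two ends of the path at B3LYP-D3(BJ)/def2-SVP in the gas phase. On the same geometries the more reliable ωB97M-V/def2-TZVP gives this step a reaction energy of -12.9 kcal/mol.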